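Reading `COC(=O)C[C:9]#[N+:3][S-:1].COC(=O)O[CH:8]=[CH2:6]>>COC(=O)C[C:9]1=[N:3][S:1][CH2:6][C@H:8]1OC(=O)OC` from left to right, the bonds I have to make are C9-C8 and S1-C6. On the drawing no bond comes apart altogether. C8-C6 drops to a single bond, and C9-N3, drawn triple on the left, is drawn double on the right. S1 carries the formal negative charge on the left and N3 the formal positive charge, while on the right both atoms are neutral. C9 carries the side chain with the methyl ester, C8 carries the oxygen of the methyl carbonate, and C6 is the bare methylene end of the alkene. So C9 bonds to the carbon bearing the carbonate oxygen, and S1 bonds to the methylene end. The product ring has five atoms: C9, N3, S1, C6 and C8.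

The step drawn here, read from left to right, is a 1,3-dipolar cycloaddition of a nitrile sulfide to an alkene.

Anyone planning this reaction wants to ask a few plain things of the calculation. How high is the barrier? How much does that number depend on the level? And how much does it depend on where the count starts?

The saddle point and the minima on both sides were optimised at B3LYP-D3(BJ)/def2-SVP, and every other level here is a single point on those geometries. What follows is electronic energy at B3LYP-D3(BJ)/def2-SVP in the gas phase wherever nothing else is named, with each barrier counted from the separated molecules. Two other levels were applied to those same structures. Start with what each of them does to the barrier. Going from B3LYP-D3(BJ)/def2-SVP to ωB97M-V/def2-TZVP//B3LYP-D3(BJ)/def2-SVP, in electronic energy in the gas phase, raises the barrier, counted from the separated molecules, by 6.4 kcal/mol. The second single point comes next: going from B3LYP-D3(BJ)/def2-SVP to ωB97X-D/def2-TZVP//B3LYP-D3(BJ)/def2-SVP, in electronic energy in the gas phase, raises the barrier, counted from the separated molecules, by 9.4 kcal/mol.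

Those are the shifts. Now the barriers themselves, with the starting level in front and the other two in the same order. With the saddle point and the minima on both sides kept as optimised at B3LYP-D3(BJ)/def2-SVP, the barrier in electronic energy above the separated molecules in the gas phase comes to 1.0 kcal/mol at B3LYP-D3(BJ)/def2-SVP, 7.5 kcal/mol at ωB97M-V/def2-TZVP and 10.4 kcal/mol at ωB97X-D/def2-TZVP.

Now the energy of the whole step, from the two starting molecules to the ring. For the ring, the calculation has a reaction energy in electronic energy between the separate, relaxed molecules of the two sides at B3LYP-D3(BJ)/def2-SVP in the gas phase that comes to -48.2 kcal/mol. Next stands a reaction energy in electronic energy between the separate, relaxed molecules of the two sides at ωB97M-V/def2-TZVP//B3LYP-D3(BJ)/def2-SVP in the gas phase that comes to -54.5 kcal/mol. The third figure is a reaction energy in electronic energy between the separate, relaxed molecules of the two sides at ωB97X-D/def2-TZVP//B3LYP-D3(BJ)/def2-SVP in the gas phase that comes to -49.8 kcal/mol.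

The two molecules also sit together in a complex on the way in, and that gives a second place to count from. How high is the saddle point seen from there? The step then carries a barrier of 15.7 kcal/mol in electronic energy above the complex of the two partners at B3LYP-D3(BJ)/def2-SVP in the gas phase. Counted from the complex of the two partners the barrier in electronic energy at B3LYP-D3(BJ)/def2-SVP in the gas phase is 14.7 kcal/mol higher than counted from the separated molecules. The depth of the complex is no sharp number here: in a double-zeta basis close partners borrow each other's basis functions, and that lowers both the complex and the transition state by a few kcal/mol against the separated molecules.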